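The problem as it is set: take `C=[C:7]1[O:9][CH:8]=[CH:6]1>>C=[C:7]=[CH:6][CH:8]=[O:9]`. How high is the barrier above the reactant, and what does C7-O9 measure at the transition state? The convention for the answer comes next. Bond orders (Wiberg, IAO basis) and IAO charges are ours, at B3LYP-D3(BJ)/def2-SVP on the geometries of the RGD1 data set. The saddle point and the energies are that set's own: electronic energies at B3LYP-D3/TZVP in the gas phase, each side as the set optimised it. The set assigned the saddle point to this reaction with a trained classifier, and it reports no path followed from it at a DFT level. In the set the step runs the other way round, from the side told here as the product; the barrier at the set's level is counted from the set's own energies of the saddle point and of the side told here as the reactant.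

I read the structures before anything else. The reactant `C=[C:7]1[CH:6]=[CH:8][O:9]1` is a ring of four atoms: C7, O9, C8, C6. C7 also carries a methylene group outside the ring. The product `C=[C:7]=[CH:6][CH:8]=[O:9]` is an open chain. So what has changed? C7-O9 breaks. C6-C7 rises to a double bond. C8-C6 drops to a single bond. C8-O9 rises to a double bond. I commit to that list. The reacting atoms at the transition state form a ring of four atoms.

Now, how high? The forecaster reasoned that the small ring is eager to open and that the oxygen lone pairs weaken the breaking bond from the start. It thought that the methylene group on C7 would help, because C7 could rehybridise toward a linear carbon as the bond lengthens. It expected an open conjugated product to pull the energy down and so to hold the barrier in check. It also expected a cost, since the ring double bond would have to twist away from the oxygen lone pairs. On the bond itself, the forecaster pictured a stretch beyond a normal single bond but short of a full break.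

I turn to the energies. The calculation finds a barrier of 21.8 kcal/mol above the reactant. On this height, the blind forecast of 22.0 kcal/mol for the barrier lies 0.2 kcal/mol over the calculated value and counts as a hit. The product side comes with a -21.8 kcal/mol reaction energy. The way back therefore faces its own climb, and I note it in a separate line. It is a reverse barrier of 43.6 kcal/mol above the product.

Next question: where does the saddle point stand? The saddle point is central.

Then the breaking bond. The optimised structure has C7-O9 measuring 1.95 Å at the transition state, and I also see C7-O9 with a bond order of 0.49. How far has it come? C7-O9 has made 56% of its change in bond order. The forecast of 1.95 Å for C7-O9 is exactly the calculated value and counts as a hit.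

The answer: a barrier of 21.8 kcal/mol above the reactant at B3LYP-D3/TZVP; C7-O9 at 1.95 Å at the transition state.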